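Student: When somebody quotes "the barrier" of this cycloaddition, which number do they mean?

Tutor: Start from the structures as drawn. The diene `C1CC1/[CH:6]=[CH:9]/[CH:4]=[CH2:3]` carries a cyclopropyl ring on C6, while its other end, C3, is a plain methylene. The dienophile `O=C[CH:8]=[CH2:1]` carries an aldehyde group on C8, and C1 is its methylene end. In the product `O=C[C@H:8]1[CH2:3][CH:4]=[CH:9][C@@H:6](C2CC2)[CH2:1]1` the bonds C3-C8 and C6-C1 are new bonds. C4-C9 rises to a double bond, while C3-C4, C6-C9 and C1-C8 drop to single bonds. The reacting atoms form a ring of six at the transition state, which is endo.

The forecaster reasoned that the aldehyde group pulls electron density out of the dienophile and that the cyclopropyl group pushes density into the diene. It reasoned that this pairing makes the step easier than the addition of unsubstituted partners. For the reaction energy, the forecaster thought that trading pi bonds for sigma bonds releases much energy. It expected the lost conjugation of the diene, the enal and the cyclopropyl group to take some of that back.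

Now a convention is needed: the level is ωB97M-V/def2-TZVP//B3LYP-D3(BJ)/def2-SVP in the gas phase and the energies are given in electronic energy, unless something else is named; a barrier is counted from the separated molecules. On that footing the saddle point stands at a barrier of 17.1 kcal/mol in electronic energy above the separated molecules at ωB97M-V/def2-TZVP//B3LYP-D3(BJ)/def2-SVP in the gas phase. As to the height, the blind forecast of 16.5 kcal/mol for the barrier in electronic energy above the separated molecules at ωB97M-V/def2-TZVP//B3LYP-D3(BJ)/def2-SVP in the gas phase was 0.6 kcal/mol too low, which counts as a hit. The product side comes with a -43.5 kcal/mol reaction energy in electronic energy between the separate, relaxed molecules of the two sides at ωB97M-V/def2-TZVP//B3LYP-D3(BJ)/def2-SVP in the gas phase. The blind forecast of -41.0 kcal/mol for the reaction energy in electronic energy between the separate, relaxed molecules of the two sides at ωB97M-V/def2-TZVP//B3LYP-D3(BJ)/def2-SVP in the gas phase was 2.5 kcal/mol too high.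

That is only one of the correct answers. Zero-point energy is the vibrational energy that a molecule keeps even in its lowest state. With it included, the calculation gives a barrier of 19.3 kcal/mol in electronic energy with zero-point energy above the separated molecules at ωB97M-V/def2-TZVP//B3LYP-D3(BJ)/def2-SVP in the gas phase. The next kind yields a barrier of 18.2 kcal/mol in enthalpy above the separated molecules at ωB97M-V/def2-TZVP//B3LYP-D3(BJ)/def2-SVP in the gas phase. Then comes the free energy, with a barrier of 32.6 kcal/mol in free energy (harmonic, 1 atm) above the separated molecules at ωB97M-V/def2-TZVP//B3LYP-D3(BJ)/def2-SVP in the gas phase. A different treatment of the low modes leads to a barrier of 33.0 kcal/mol in free energy (low modes after Grimme, 1 atm) above the separated molecules at ωB97M-V/def2-TZVP//B3LYP-D3(BJ)/def2-SVP in the gas phase. Changing the standard state as well leaves a barrier of 31.1 kcal/mol in free energy (low modes after Grimme, 1 M) above the separated molecules at ωB97M-V/def2-TZVP//B3LYP-D3(BJ)/def2-SVP in the gas phase.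

The remaining choice is the starting point of the count. The two partners can first form a complex, and from there one finds a barrier of 17.0 kcal/mol in electronic energy above the complex of the two partners at ωB97M-V/def2-TZVP//B3LYP-D3(BJ)/def2-SVP in the gas phase.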